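Start with what is drawn. The diene is a furan, `N#C[c:3]1[cH:2][cH:6]o[cH:5]1`, a five-membered ring whose oxygen is flanked by C5 and C6; the cyano group sits on C3, next to C5. Its partner is `N/C(=[O+]/[B-](Cl)(Cl)Cl)[CH:1]=[CH2:7]`, an acrylamide whose alkene runs from the methylene end C7 to C1. C1 bears the amide carbon, and the amide oxygen is bound to a boron with three chlorines. In the product `N#C[C:3]1=[CH:2][C@H:6]2O[C@@H:5]1[CH2:7][C@@H:1]2/C(N)=[O+]\[B-](Cl)(Cl)Cl` C6-C1 forms and C5-C7 forms. C2-C3 rises to a double bond, and C1-C7 drops to a single bond. The reacting atoms make a ring of six at the saddle point, in the exo shape.

The forecaster reasoned that the boron on the amide oxygen pulls electron density out of the alkene, and that this should make for an easy cycloaddition. It reasoned that the cyano group drains the furan and would push the barrier back up. The exo approach was expected to cost a further bit. For the reaction energy the forecaster argued that two new single bonds should outweigh the net loss of two double bonds, but that giving up the stabilised furan ring for a bridged ether would limit the gain.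

Before any energy, the convention: energies are given in electronic energy at ωB97M-V/def2-TZVP//B3LYP-D3(BJ)/def2-SVP in the gas phase, unless something else is named, and a barrier is counted from the separated molecules. For this saddle point the calculation finds a barrier in electronic energy above the separated molecules at ωB97M-V/def2-TZVP//B3LYP-D3(BJ)/def2-SVP in the gas phase that comes to 12.9 kcal/mol. On the climb, the blind forecast of 13.0 kcal/mol for the barrier in electronic energy above the separated molecules at ωB97M-V/def2-TZVP//B3LYP-D3(BJ)/def2-SVP in the gas phase was 0.1 kcal/mol too high, which counts as a hit. The product side comes out with a -19.9 kcal/mol reaction energy in electronic energy between the separate, relaxed molecules of the two sides at ωB97M-V/def2-TZVP//B3LYP-D3(BJ)/def2-SVP in the gas phase. The blind forecast of -14.0 kcal/mol for the reaction energy in electronic energy between the separate, relaxed molecules of the two sides at ωB97M-V/def2-TZVP//B3LYP-D3(BJ)/def2-SVP in the gas phase was 5.9 kcal/mol too high.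

That same saddle point carries other figures, depending on the kind of energy. As a first correction, going from electronic energy to electronic energy with zero-point energy at B3LYP-D3(BJ)/def2-SVP in the gas phase raises the barrier, counted from the separated molecules, by 1.2 kcal/mol. With the thermal terms included, going from electronic energy to enthalpy at B3LYP-D3(BJ)/def2-SVP in the gas phase moves the barrier, counted from the separated molecules, by 0.7 kcal/mol, which counts as about the same. The free energy of activation is the free energy of the transition state minus that of the chosen starting point. Here the result is a barrier in free energy (harmonic, 1 atm) above the separated molecules at ωB97M-V/def2-TZVP//B3LYP-D3(BJ)/def2-SVP in the gas phase that comes to 27.6 kcal/mol. With the soft vibrations handled differently there is a barrier in free energy (low modes after Grimme, 1 atm) above the separated molecules at ωB97M-V/def2-TZVP//B3LYP-D3(BJ)/def2-SVP in the gas phase that comes to 28.5 kcal/mol. Changing the standard state leaves a barrier in free energy (low modes after Grimme, 1 M) above the separated molecules at ωB97M-V/def2-TZVP//B3LYP-D3(BJ)/def2-SVP in the gas phase that comes to 26.6 kcal/mol.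

Then there is the question of where the count starts. The two partners can form a complex before they react, and from there one has a barrier in electronic energy above the complex of the two partners at ωB97M-V/def2-TZVP//B3LYP-D3(BJ)/def2-SVP in the gas phase that comes to 18.8 kcal/mol.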